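Which bonds have to be made and broken in `COC(=O)[CH2:4][CH2:3][O:8][CH:1]=[O:6]>>COC(=O)[CH:4]=[CH2:3].[O:8]=[CH:1][OH:6]`?

H4-O6 has to be made, and H4-C4 and C3-O8 have to be broken. As drawn, from left to right, this step is an ester pyrolysis (syn elimination of an acid from a carboxylic or carbonic ester). Start with the reactant, `COC(=O)[CH2:4][CH2:3][O:8][CH:1]=[O:6]`, a formate ester on a two-carbon chain. C4 carries the methyl ester group and H4. C3 carries O8, and O8 links C3 to the formyl carbon C1, which is double-bonded to O6. On the product side stand two separate molecules: methyl acrylate, `[CH2:3]=[CH:4]C(=O)OC`, and formic acid, `[O:8]=[CH:1][OH:6]`. H4 passes from C4 to O6, and O6 becomes the hydroxyl oxygen of the acid. O8 leaves C3 and becomes the carbonyl oxygen of the acid. O8-C1 rises to a double bond, and C1-O6 drops to a single bond. C4-C3 rises to a double bond, and C3 is now a methylene end of the acrylate.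

A reaction energy is the difference between the separate, relaxed molecules of the two sides; one set of geometries, optimised at B3LYP-D3(BJ)/def2-SVP, serves both levels; electronic energies in the gas phase are used throughout. The reaction energy of this step is 19.5 kcal/mol at B3LYP-D3(BJ)/def2-SVP, 14.1 kcal/mol at B3LYP-D3(BJ)/def2-TZVP: the reaction energy shifts by -5.4 kcal/mol. Within the class, over 220 counted steps, shifts run from -6.3 kcal/mol to -4.7 kcal/mol in eight cases of ten, with a median of -5.3 kcal/mol; this step is among those counted and lies inside that span. As to a further step of the class, its reaction energy at B3LYP-D3(BJ)/def2-SVP less 5.3 kcal/mol stands for the one at B3LYP-D3(BJ)/def2-TZVP, with a margin of 1.0 kcal/mol, as far as that span reaches from the median; the margin tells how well the one level can stand in for the other in this class, not how accurate either is. For this step the rule yields 19.5 kcal/mol less 5.3 kcal/mol, that is 14.2 kcal/mol; the calculation at B3LYP-D3(BJ)/def2-TZVP has 14.1 kcal/mol; 0.1 kcal/mol apart, inside the margin.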